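A: Which bonds change in this molecule, and what margin do I keep on the barrier of a further step of its kind?

B: Start with the groups as drawn in `C#[C:7][C:4](=O)N[N:2]=[C:3](C)C>>C#[C:7][C:3](C)(C)[N:2]1N[C:4]1=O`: C3 carries two methyl groups and a double bond to N2, and C4 carries the carbonyl oxygen, the amide nitrogen and the ethynyl group, attached through C7. In this step a carbon-carbon bond forms, a carbon-nitrogen bond forms, a carbon-carbon bond breaks and a carbon-nitrogen double bond becomes a single bond; the steps of its class, steps that start from one molecule, taken from a public data set and computed anew, all share this pattern of bonds between the same elements. In the steps of one class the same bonds change and the same ones share an atom; the members have at most 10 non-hydrogen atoms.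

The reactant is an open chain with no ring: the hydrazide of propiolic acid condensed with acetone, running from C3 through N2 and the amide nitrogen to C4. One nitrogen stands between N2 and C4. C4-C7 breaks and C3-C7 forms, and the ethynyl group ends up on the former imine carbon. C4-N2 forms, and C3-N2 drops to a single bond. At the saddle point C3, C7, C4 and N2 make up a ring of four atoms. The product is a diaziridinone, and its new ring of three atoms holds N2, the second nitrogen and C4. C3 is now a saturated carbon bonded to N2 and bearing the ethynyl group, and C4 now bears two ring nitrogens.

One level throughout, B3LYP-D3(BJ)/def2-SVP, gas phase, geometries and harmonic frequencies included; in this class one molecule passes through the saddle point; each barrier is taken from the minimum at the reactant end of the path. No vibration is ever at rest; what all of them keep at absolute zero is the zero-point energy, and its change enters the barrier. The electronic barrier of this step, 86.8 kcal/mol, becomes 84.6 kcal/mol with zero-point energy: the correction amounts to -2.2 kcal/mol. Over 99 counted steps of the class: a median correction of -2.4 kcal/mol, -3.3 kcal/mol to -1.5 kcal/mol for four in five; this step's correction lies inside that range. An estimate for a further step of the class: its electronic barrier with 2.4 kcal/mol taken off, give or take 0.9 kcal/mol; at least four counted steps in five bear that out. For this step the median correction gives 84.4 kcal/mol, the computed barrier 84.6 kcal/mol: a gap of 0.2 kcal/mol, inside the margin.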